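Question: in the step `C(CC[CH:4]=[CH2:6])C/[CH:1]=[CH:9]/[CH:8]=[CH2:5]>>C1CC[C@@H:4]2[C@H:1](C1)[CH:9]=[CH:8][CH2:5][CH2:6]2`, which bonds change, what is each molecule, and what sits at the reacting atoms?

The new bonds are C5-C6 and C1-C4, and the double bonds C9-C1, C5-C8 and C6-C4 each drop to a single bond. As drawn, from left to right, this step is an intramolecular Diels-Alder reaction.

The reactant is an open chain of ten carbons with three double bonds. C5-C8 and C9-C1 are conjugated through the single bond C8-C9, and C5 is a methylene end of the chain. C6-C4 stands at the other end of the chain, with C6 as its methylene end. C1 and C4 each carry one hydrogen and are linked by a tether of four methylene groups. Across C9-C1, the tether and C8 are drawn trans.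

The product has two six-membered rings that share the new C1-C4 bond. One ring runs through C1, C9, C8, C5, C6 and C4, and in it C8-C9 rises to a double bond, the one double bond of the product. The other ring consists of C1, C4 and the four methylene groups. C5 and C6 are now methylene groups bonded to each other, and C1 and C4 are stereocentres, each with one hydrogen.

One set of geometries, optimised at B3LYP-D3(BJ)/def2-SVP, serves both levels; the energies are electronic, in the gas phase; by reaction energy is meant the difference between the reactant and the product, each at its lowest located minimum. From B3LYP-D3(BJ)/def2-SVP to ωB97M-V/def2-TZVP this step's reaction energy goes from -40.9 kcal/mol to -42.4 kcal/mol: the reaction energy shifts by -1.5 kcal/mol. Over 360 counted steps of this class, shifts run from -4.9 kcal/mol to -2.0 kcal/mol in eight cases of ten, with a median of -3.7 kcal/mol; this step, one of those counted, lies over that span. For a further step of this class, the class's rule gives its reaction energy at ωB97M-V/def2-TZVP as the one at B3LYP-D3(BJ)/def2-SVP less 3.7 kcal/mol, with a margin of 1.7 kcal/mol, as far as that span reaches from the median; the margin tells how well the one level can stand in for the other in this class, not how accurate either is. For this step the rule yields -40.9 kcal/mol less 3.7 kcal/mol, that is -44.6 kcal/mol, against -42.4 kcal/mol at ωB97M-V/def2-TZVP; the difference, 2.2 kcal/mol, is outside the margin.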